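`CC(C)[C:6]1=[C:4](C)[CH2:7][CH:1]=[CH:11][CH2:5]1>>CC(C)[c:6]1[c:4](C)[cH:7][cH:1][cH:11][cH:5]1.[H][H]`

`C[C:4]1=[C:6](c2ccco2)[CH2:5][CH:11]=[CH:1][CH2:7]1>>C[c:4]1[c:6](-c2ccco2)[cH:5][cH:11][cH:1][cH:7]1.[H][H]`

Each of the two reactions drawn here, read from left to right, is a loss of dihydrogen from a cyclohexa-1,4-diene to an arene.

The isopropyl member and the 2-furyl member start from the same six-membered carbon ring, and in both that ring carries a methyl group. Its two carbon-carbon double bonds lie between C6 and C4 and between C1 and C11. The remaining ring atoms, C5 and C7, are methylene carbons, each with two hydrogens, and the hydrogens that leave are called H5 on C5 and H7 on C7. Going round the ring from C5, one passes C6 and C4 to reach C7 on one side, and C11 and C1 on the other. The drawn change is the same in both members: H5-C5 breaks, C7-H7 breaks and H5-H7 forms. The methyl group stands on C4, which is bonded to C7. The one group that differs stands on C6, which is bonded directly to C5 and holds none of these three bonds. In the isopropyl member this group is a three-carbon chain attached through its central carbon. In the 2-furyl member it is a five-membered ring of four carbons and one oxygen, attached through the carbon beside that oxygen. Each reaction gives dihydrogen, made of H5 and H7, and a benzene ring with the methyl group on C4 and the varied group on the neighbouring C6.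

The numbers compared are electronic energies at B3LYP-D3(BJ)/def2-SVP; the geometries come from the gas phase for both media; gaps of 1.0 kcal/mol or less are left uncalled; the zero of both barriers is the reactant at its lowest located minimum. The isopropyl member comes to a barrier of 44.8 kcal/mol in the gas phase, the 2-furyl member to one of 45.9 kcal/mol, a gap of 1.1 kcal/mol with the isopropyl member as the lower. In a conductor-like polarizable continuum model of toluene one finds a barrier of 44.6 kcal/mol for the isopropyl member and of 45.7 kcal/mol for the 2-furyl member: the two lie 1.1 kcal/mol apart, and the isopropyl member has the lower barrier. The barriers move by -0.2 kcal/mol for the isopropyl member and by -0.2 kcal/mol for the 2-furyl member between the gas phase and the conductor-like model of toluene; the gap, the 2-furyl member's barrier less the isopropyl member's, stays at +1.1 kcal/mol: no move, to the tenth. Among 107 counted pairs that 71 reactions of the class form, barriers move by 0.2 kcal/mol in the median, gaps by 0.1 kcal/mol, each taken without its sign; in eight of ten pairs the gap moves by 0.1 kcal/mol at most; among the 45 pairs with a called gap in the gas phase the order is the same in the conductor-like model of toluene for 44, the other way round for none and too close to call for 1; the count holds this pair too. Should a further pair of this class come up, carry the gap over from the gas phase to the conductor-like model of toluene unchanged and allow 0.1 kcal/mol, which covers eight cases of ten; a barrier by itself moves by 0.2 kcal/mol in the median, at least twice as far as a gap (0.1 kcal/mol); none of these numbers says how accurate the continuum model is. The gap of this pair moves by 0.0 kcal/mol, which lies within the 0.1 kcal/mol of eight in ten; and the order stands: the lower barrier is the isopropyl member's in the gas phase and in the conductor-like model of toluene.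

How often such an estimate holds was counted on some computed cases of the class; for further cases it may hold less often.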